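`COC[C:7]1([C:2](=O)[N:1]=[N+:9]=[N-:3])CC1>>COC[C:7]1([N:1]=[C:2]=O)CC1.[N:9]#[N:3]`

`CC(C)[C:7]1([C:2](=O)[N:1]=[N+:9]=[N-:3])CC1>>CC(C)[C:7]1([N:1]=[C:2]=O)CC1.[N:9]#[N:3]`

Taken from left to right as drawn, each of the two reactions is a Curtius rearrangement.

The methoxymethyl member and the isopropyl member differ in a single group on C7: a methoxymethyl group in the one, an isopropyl group in the other. On the left-hand side of each reaction stands one molecule, a cyclopropane whose ring carbon C7 carries that group and a carbonyl carbon, C2. C2 bears the carbonyl oxygen and the azide chain, which runs from N1 through N9 to N3, with a formal positive charge on N9 and a formal negative charge on N3. On the right-hand side stand two molecules: an isocyanate, in which C7 is bonded to N1 and N1 to C2, and a molecule of dinitrogen made of N9 and N3. In both reactions the new bond C7-N1 forms, C7-C2 breaks and N1-N9 breaks. C2-N1 rises to a double bond, and N9-N3 rises to a triple bond, with both formal charges gone. The changed group stands directly on C7, an atom whose bonds change: on the left-hand side beside C2, on the right-hand side beside N1.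

Lower means further towards the negative; at 1.0 kcal/mol or less apart, two reaction energies are too close to call; a reaction energy is, for both members, the difference between the separate, relaxed molecules of the two sides, left-hand side subtracted from right-hand side; the four reaction energies are computed at B3LYP-D3(BJ)/def2-SVP for the gas phase; the structures of reactants and products were optimised once, at B3LYP-D3(BJ)/def2-SVP, and their harmonic frequencies come from that level too; the zero-point-corrected energy of a molecule is its electronic energy together with what its harmonic vibrations hold at absolute zero.

In electronic energy the methoxymethyl member shows a reaction energy of -41.7 kcal/mol, the isopropyl member one of -42.6 kcal/mol: too close to call, the difference being 0.9 kcal/mol.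

For the reaction energy in the zero-point-corrected energy the calculation returns -44.4 kcal/mol for the methoxymethyl member and -45.6 kcal/mol for the isopropyl member, so that the isopropyl member lies 1.2 kcal/mol lower.

Run the isopropyl member's reaction forwards and the methoxymethyl member's backwards, on paper: the energy of that exchange is the isopropyl member's reaction energy less the methoxymethyl member's.

Between electronic energy and the zero-point-corrected energy the shifts in reaction energy are -2.7 kcal/mol for the methoxymethyl member, -3.0 kcal/mol for the isopropyl member; that takes the difference from -0.9 kcal/mol to -1.2 kcal/mol: a change of 0.3 kcal/mol.

The count for this class covers 297 pairs built from 203 reactions: signs aside, the median is 2.6 kcal/mol for a reaction energy's shift and 0.1 kcal/mol for a difference's change, and 0.2 kcal/mol bounds the change in eight pairs out of ten; of 148 pairs with a lower member in electronic energy, that member is still the lower in the zero-point-corrected energy in 138, the other one in none, and the call is too close in 10; the pairs counted for the class include this pair.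

Looking ahead to the next pair of this class, the difference in electronic energy is kept as the estimate in the zero-point-corrected energy, with 0.2 kcal/mol either way covering eight cases out of ten; the ranking is kept in 138 of 148 ranked pairs; for a single reaction energy the median shift is 2.6 kcal/mol: at least twice a difference's 0.1 kcal/mol; agreement between the two settings is counted; the accuracy of the harmonic treatment is a separate matter.

For this pair the rule is off by 0.3 kcal/mol, a miss outside the 0.2 kcal/mol that covers eight pairs in ten; the call is too close in electronic energy; in the zero-point-corrected energy the lower reaction energy belongs to the isopropyl member.

How often such an estimate holds was counted on some computed cases of the class; for further cases it may hold less often.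

On the same geometries the more reliable ωB97M-V/def2-TZVP gives electronic reaction energies of -51.2 kcal/mol for the methoxymethyl member and -51.8 kcal/mol for the isopropyl member.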